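Two bonds to boron change in `C[B:6](C)[CH2:8]/[CH:1]=[CH:2]/c1ccc(Cl)cc1>>C[B:6](C)[C@H:2](c1ccc(Cl)cc1)[CH:1]=[CH2:8]`: B6-C2 forms and B6-C8 breaks. The step drawn here, read from left to right, is a 1,3-borotropic shift of an allylboron compound. The reactant is a neutral borane with three boron-carbon bonds: B6 carries two methyl groups and the methylene carbon C8, and no atom bears a formal charge. C8 is one end of a three-carbon chain, with C1 in the centre and C2 at the other end. C8 bears two hydrogens and is joined to C1 by a single bond. C1 and C2 each bear one hydrogen and are joined by a double bond. That double bond is drawn trans, with C8 on C1 and the aryl ring on C2 on opposite sides. The aryl group is a para-chlorophenyl group: a six-membered benzene ring with a chlorine atom opposite its point of attachment to the chain. Within the chain, C8-C1 rises to a double bond and C1-C2 drops to a single bond. The change is confined to the bonds among B6, C8, C1 and C2. The two methyl groups remain on B6, the chlorine remains on the benzene ring, and every hydrogen remains on its carbon. The drawn step has one molecule on each side, with no second reagent, and no atom is gained or lost, so reactant and product are isomers. The reactant has no stereocentre. In the product, the new boron-carbon bond makes C2 a stereocentre, drawn with one defined configuration: it bears B6, a hydrogen, the aryl ring and C1. The new double bond makes C1 and C8 a terminal vinyl group. In this class one molecule passes through the saddle point; level, geometries and harmonic frequencies: B3LYP-D3(BJ)/def2-SVP; an ideal gas, 298.15 K, 1 atm; barriers count from the reactant at its lowest located minimum. Added here are the changes in zero-point energy and thermal enthalpy and the entropy term, which is minus the temperature times the change in entropy. The barrier goes from 16.3 kcal/mol in electronic energy to 20.4 kcal/mol in free energy: by +4.1 kcal/mol. One molecule keeps its translation and nearly all its rotation: the entropy term alone comes to +4.3 kcal/mol. 131 reactions of the class are counted: their median correction is +2.8 kcal/mol, and four of five run from +1.4 kcal/mol to +4.1 kcal/mol; here it lies at the upper end of that range. A margin of 1.4 kcal/mol around the electronic barrier plus 2.8 kcal/mol took in at least four in five of these reactions: keep it for a further reaction. For this reaction the sum is 19.1 kcal/mol, the computed barrier 20.4 kcal/mol: a gap of 1.3 kcal/mol, inside the margin.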